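`C[C:6]1=[N:4][C:3](=O)[CH:1](O)[NH:5][N:2]1C>>[H]/[N:5]=[CH:1]\O.C/[C:6]([N:4]=[C:3]=O)=[N:2]\C`

In this ring, does the methyl-bearing ring nitrogen, among all reacting atoms, change its charge most on the way to the transition state?

As drawn, the reactant is a six-membered ring holding a carbonyl group, a hydroxyl-bearing carbon and two adjacent nitrogen atoms. Two ring bonds break, C1-C3 and N2-N5, and the ring falls into two fragments: a hydroxy-substituted imine and an open chain that ends in an isocyanate group.

For the two fragments, where the path ends, the product molecules lie side by side in one complex.

Reactant end of the path, transition state, product end: in that order, the labelled atoms' IAO charges, at B3LYP-D3(BJ)/def2-SVP, in e: C1 0.12, 0.12, 0.21; N5 -0.30, -0.32, -0.46; N2 -0.05, -0.22, -0.31; C6 0.25, 0.27, 0.28; N4 -0.41, -0.32, -0.32; C3 0.40, 0.44, 0.54.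

N2 is the ring nitrogen that carries a methyl group; it stands between the neighbouring nitrogen N5 and the methyl-substituted ring carbon C6. In the calculation, on the way to the transition state N2 has become more negative by 0.17 e: the largest such shift among the labelled atoms.

Again reactant end, transition state, product end of the path: the Wiberg orders (IAO basis, at B3LYP-D3(BJ)/def2-SVP) of the bonds that change: C1-C3 0.91, 0.49, 0.00; N2-N5 0.99, 0.43, 0.02; C1-N5 0.98, 1.37, 1.95; N2-C6 1.27, 1.49, 1.81; C6-N4 1.53, 1.33, 1.05; C3-N4 1.15, 1.45, 1.88.

The synchronicity at the transition state is 0.88: it is counted only over the bonds that form or break (C1-C3 and N2-N5), not over those that only change their order, and 1 would mean that all of them have gone through the same share of their change in bond order.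

Two of the changing bonds end at N2: the bond to the adjacent nitrogen, which breaks, and the bond to the ring carbon, drawn single in the ring and double in the open chain.

The Wiberg orders of an atom's own changing bonds, summed at the reactant end of the path, then at the transition state, then at the product end: N2 (N2-N5 and N2-C6): 2.26, 1.92, 1.83, with a value at the transition state that is neither its lowest nor its highest by as much as 0.10.

For the opening of the ring at its carbon-carbon and nitrogen-nitrogen bonds, the calculation gives a barrier in electronic energy above the minimum at the reactant end of the path at ωB97M-V/def2-TZVP//B3LYP-D3(BJ)/def2-SVP in the gas phase that comes to 47.6 kcal/mol.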